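Which bonds get made and broken, by atom label, in `COC(=O)[C:4]#[N+:5][S-:1].C=CC(=O)[CH:6]=[CH2:3]>>C=CC(=O)[C@@H:6]1[S:1][N:5]=[C:4](C(=O)OC)[CH2:3]1`? As drawn, from left to right, this step is a 1,3-dipolar cycloaddition of a nitrile sulfide to an alkene.

Note to self: read the partners off the drawing. The nitrile sulfide is a chain of C4, N5 and S1, with a formal plus charge on N5 and a formal minus charge on S1. C4 is triple-bonded to N5 and carries a methyl ester group as its one substituent. S1 is terminal, bonded to N5 alone. The alkene partner is divinyl ketone: a carbonyl carbon flanked by two vinyl groups, and one of these reacts. In that vinyl group C6 is the internal carbon, bearing one hydrogen and attached directly to the carbonyl carbon, and C3 is the methylene end. The other vinyl group carries no labels and is drawn the same on both sides of the arrow, as is the carbonyl.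

Two bonds form: C4-C3 and S1-C6. The ester-bearing carbon of the nitrile sulfide joins the methylene end, and the sulfur end joins the carbon attached to the carbonyl. C3-C6 drops to a single bond. C4-N5 is triple on the left and double on the right. The nitrogen-sulfur bond is single on both sides, and the formal charges on N5 and S1 are gone in the product.

New in the product is a five-membered ring of S1, N5, C4, C3 and C6. C6 now bears sulfur and is a stereocentre, drawn as one configuration, and C3 is a ring methylene.

On geometries from B3LYP-D3(BJ)/def2-SVP throughout: electronic energies in the gas phase, with barriers from the complex of the two partners. The two molecules first bind to a complex that lies 7.1 kcal/mol below them at M06-2X/def2-TZVP; from the separated molecules the saddle point stands at 2.6 kcal/mol: the barriers here count from the complex, where the climb starts. From M06-2X/def2-TZVP to ωB97M-V/def2-TZVP this step's barrier goes from 9.7 kcal/mol to 9.3 kcal/mol: by -0.4 kcal/mol. Eight of ten of the 667 steps of its class computed alike show a move between -1.5 kcal/mol and -0.3 kcal/mol, with a median of -0.9 kcal/mol: this step lies inside that span. The barrier at M06-2X/def2-TZVP with the class's median added came within 0.6 kcal/mol of the barrier at ωB97M-V/def2-TZVP in eight of ten or more of these steps: allow for as much on a next step of the class. For this step too the sum came within the allowance: 8.8 kcal/mol, 0.5 kcal/mol from its barrier at ωB97M-V/def2-TZVP; without the median added the miss is 0.4 kcal/mol; this step is itself among the 667 steps counted.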